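Look at the drawn structures before anything else. The reactant `N#CC[C:9]1=[CH:1][CH:4]=[CH:5]C[CH2:3]1` is a six-membered ring with two conjugated double bonds. C9 carries a cyanomethyl group, and its ring neighbours are C1 and the saturated carbon C3, which bears H3. What has to happen? H3-C3 breaks and H3-C5 forms. C3-C9 rises to a double bond, and so does C1-C4. C9-C1 drops to a single bond, and so does C4-C5. You arrive at `N#CC[C:9]1=[CH:3]C[CH2:5][CH:4]=[CH:1]1`, again a conjugated ring diene, now with C9 at an inner position of the diene.

How high should the climb be? The forecaster reasoned that the hydrogen would have to bridge two carbons lying a long way apart across the diene. It thought that a six-membered ring could not bring those ends close as easily as a five-membered one, so the barrier should exceed that of the five-ring analogue. The cyanomethyl group sits on neither end of the migration, and the forecaster expected it to change the barrier only marginally. For the reaction energy, the forecaster argued that both sides should be much alike in their substitution. It expected a substituent at a diene end to be slightly better placed, so the product should lie marginally above the reactant.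

Now you need a convention: barriers are counted from the reactant at its lowest located minimum; unless something else is named they are given in electronic energy, in the gas phase, at ωB97M-V/def2-TZVP//B3LYP-D3(BJ)/def2-SVP. On that footing the saddle point stands as a 45.9 kcal/mol barrier in electronic energy above the reactant at its lowest located minimum at ωB97M-V/def2-TZVP//B3LYP-D3(BJ)/def2-SVP in the gas phase. About the height: the blind forecast of 38.0 kcal/mol for the barrier in electronic energy above the reactant at its lowest located minimum at ωB97M-V/def2-TZVP//B3LYP-D3(BJ)/def2-SVP in the gas phase came out 7.9 kcal/mol too low. The blind forecast of 0.5 kcal/mol for the reaction energy in electronic energy between the separate, relaxed molecules of the two sides at ωB97M-V/def2-TZVP//B3LYP-D3(BJ)/def2-SVP in the gas phase came out 0.3 kcal/mol too high, which counts as a hit.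

Is that number the only barrier you can quote? Go through the kinds of energy one by one. With the vibrational ground level counted in, you get a 42.4 kcal/mol barrier in electronic energy with zero-point energy above the reactant at its lowest located minimum at ωB97M-V/def2-TZVP//B3LYP-D3(BJ)/def2-SVP in the gas phase. Next, going from electronic energy to enthalpy at B3LYP-D3(BJ)/def2-SVP in the gas phase lowers the barrier, counted from the reactant at its lowest located minimum, by 3.7 kcal/mol. The harmonic treatment then yields a 41.1 kcal/mol barrier in free energy (harmonic, 1 atm) above the reactant at its lowest located minimum at ωB97M-V/def2-TZVP//B3LYP-D3(BJ)/def2-SVP in the gas phase. What is the treatment after Grimme? Each vibration's entropy is placed between that of a harmonic oscillator and that of a free rotor, closer to the rotor the softer the vibration, while zero-point energy and enthalpy stay harmonic. Treated that way, the step has a 41.9 kcal/mol barrier in free energy (low modes after Grimme, 1 atm) above the reactant at its lowest located minimum at ωB97M-V/def2-TZVP//B3LYP-D3(BJ)/def2-SVP in the gas phase. Which number appears at the other standard state? There the computed value is a 41.9 kcal/mol barrier in free energy (low modes after Grimme, 1 M) above the reactant at its lowest located minimum at ωB97M-V/def2-TZVP//B3LYP-D3(BJ)/def2-SVP in the gas phase.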